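`CC(C)C[C:7]#[N+:6][C-:1](C)[C:4](C)=[O:8]`

Start with what hangs on the reacting atoms. C7 carries an isobutyl group and is triple-bonded to N6, which has the formal plus charge. N6 is bonded to C1, the carbon with the formal minus charge. C1 carries a methyl group and an acetyl group, whose carbonyl carbon is C4 and whose oxygen is O8. As drawn, the reaction is `CC(C)C[C:7]#[N+:6][C-:1](C)[C:4](C)=[O:8]>>CC(C)C[c:7]1[o:8][c:4](C)[c:1](C)[n:6]1`.

As drawn, from left to right, this step is a ring closure of a C-acyl nitrile ylide to an oxazole.

On the right of the arrow, C7, O8, C4, C1 and N6 make up a five-membered ring. C7-O8 is the new bond that closes it. C4-O8 drops to a single bond, N6-C7 drops to a double bond, and C1-C4 rises to a double bond. The saddle point and the minima on both sides were optimised at B3LYP-D3(BJ)/def2-SVP, and each other level here is a single point on those geometries. How high is the barrier for this step? What number does each other level give for the same saddle point, and how far is that number from the one at the geometry's own level?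

Unless something else is named, an energy here is an electronic energy at B3LYP-D3(BJ)/def2-SVP in the gas phase and a barrier is counted from the reactant at its lowest located minimum. At the geometry's own level, this step has a barrier that comes to 3.0 kcal/mol above the reactant at its lowest located minimum, in electronic energy at B3LYP-D3(BJ)/def2-SVP in the gas phase. With a second basis set, the saddle point shows a barrier that comes to 2.4 kcal/mol above the reactant at its lowest located minimum, in electronic energy at B3LYP-D3(BJ)/6-31G(d)//B3LYP-D3(BJ)/def2-SVP in the gas phase. Another functional on the original basis set brings a barrier that comes to 2.8 kcal/mol above the reactant at its lowest located minimum, in electronic energy at PBE0-D3(BJ)/def2-SVP//B3LYP-D3(BJ)/def2-SVP in the gas phase. The last level swaps both functional and basis set, and there the step has a barrier that comes to 2.2 kcal/mol above the reactant at its lowest located minimum, in electronic energy at ωB97X-D/6-311+G(d,p)//B3LYP-D3(BJ)/def2-SVP in the gas phase.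

Now the far end of the path, where the oxazole stands. The geometry's own level gives a reaction energy of -41.5 kcal/mol between the reactant and the product, each at its lowest located minimum, in electronic energy at B3LYP-D3(BJ)/def2-SVP in the gas phase. The second basis set brings a reaction energy of -43.0 kcal/mol between the reactant and the product, each at its lowest located minimum, in electronic energy at B3LYP-D3(BJ)/6-31G(d)//B3LYP-D3(BJ)/def2-SVP in the gas phase. With the other functional, the step has a reaction energy of -47.9 kcal/mol between the reactant and the product, each at its lowest located minimum, in electronic energy at PBE0-D3(BJ)/def2-SVP//B3LYP-D3(BJ)/def2-SVP in the gas phase. The last level gives a reaction energy of -47.2 kcal/mol between the reactant and the product, each at its lowest located minimum, in electronic energy at ωB97X-D/6-311+G(d,p)//B3LYP-D3(BJ)/def2-SVP in the gas phase.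

How far apart are the barriers, then? Taking the levels in the same order, from B3LYP-D3(BJ)/def2-SVP to B3LYP-D3(BJ)/6-31G(d)//B3LYP-D3(BJ)/def2-SVP the barrier, counted from the reactant at its lowest located minimum, moves by 0.6 kcal/mol: the two values count as about the same; both barriers are in electronic energy in the gas phase. For the other functional, from B3LYP-D3(BJ)/def2-SVP to PBE0-D3(BJ)/def2-SVP//B3LYP-D3(BJ)/def2-SVP the barrier, counted from the reactant at its lowest located minimum, moves by 0.2 kcal/mol: the two values count as about the same; both barriers are in electronic energy in the gas phase. And for the last level, from B3LYP-D3(BJ)/def2-SVP to ωB97X-D/6-311+G(d,p)//B3LYP-D3(BJ)/def2-SVP the barrier, counted from the reactant at its lowest located minimum, moves by 0.8 kcal/mol: the two values count as about the same; both barriers are in electronic energy in the gas phase.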